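Structures first. I look at what is drawn: `O=[CH:6]/[C:4](O)=[CH:9]/O>>O=[C:6]=[C:4](O)[CH2:9]O`. On the left, C6 is a formyl carbon: it bears a doubly bound oxygen and H6. Its neighbour C4 bears a hydroxyl group. C4 is double-bonded to C9, and C9 bears a second hydroxyl group and one hydrogen of its own. On the right, the former H6 sits on C9. C9 now has four single bonds: to C4, to its hydroxyl oxygen and to two hydrogens. C6 has two double bonds, one to oxygen and one to C4. C4 still bears its hydroxyl group.

I list the changes. C9-H6 forms. C6-H6 breaks. C4-C6 rises to a double bond. C4-C9 drops to a single bond. That makes one bond formed, one broken and two that change order. H6 has to cross from C6 to C9, past C4. At the transition state the reacting atoms form a ring of four atoms: H6, C6, C4 and C9.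

What should this cost? Here I give the forecaster's reasoning. The forecaster reasoned that a thermal shift of this kind would have no orbital pathway that stays bonding throughout. It expected a half-broken C6-H6 bond at the saddle point, with only weak compensation from the new bond. The forecaster argued that the conjugation of the reactant would be lost. It expected the step to be clearly uphill as well. The forecaster reasoned that these two costs would add up, and it guessed the height of the barrier from them. The forecaster judged that an uphill step would have a late transition state. The forecaster thought that C6-H6 would have to lengthen before C9 came close enough to accept H6. It concluded that the breaking bond would change first and that the forming bond would catch up near the saddle point or beyond it. The forecaster pictured a single continuous motion. It expected one stage and one transition state, with no intermediate.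

Now I walk the path from the reactant end. I need the ground rules for the energies. The level is B3LYP-D3(BJ)/def2-SVP in the gas phase and the energies are given in electronic energy, unless something else is named; a barrier is counted from the minimum at the reactant end of the path. I need them for the bonds too: the bond orders are of Wiberg's kind, in the IAO basis and the charges are IAO charges.

The two bonds to watch are C9-H6 and C6-H6. I stop at a point on the climb and look at both. 25% into the stretch of the path in which the bonds change, the electronic energy at B3LYP-D3(BJ)/def2-SVP in the gas phase stands at 57.6 kcal/mol above the minimum at the reactant end of the path; C9-H6 is 1.81 Å long (bond order 0.09), C6-H6 is 1.17 Å long (0.76).

I go on to the top. Where does the transition state lie? The transition state comes at 52% of the stretch of the path in which the bonds change. The blind forecast that the transition state would be late does not hold: judged by how far the bond changes have come, the transition state is central.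

How high is that top? The calculation gives a barrier of 67.7 kcal/mol in electronic energy above the minimum at the reactant end of the path at B3LYP-D3(BJ)/def2-SVP in the gas phase. Beside it stands a barrier of 70.2 kcal/mol in electronic energy above the minimum at the reactant end of the path at ωB97M-V/def2-TZVP//B3LYP-D3(BJ)/def2-SVP in the gas phase. On the height, the blind forecast of 68.0 kcal/mol for the barrier in electronic energy above the minimum at the reactant end of the path at B3LYP-D3(BJ)/def2-SVP in the gas phase was 0.3 kcal/mol too high, which counts as a hit.

Next I ask about the hydrogen in transit. Do the two bonds to H6 change together, or one after the other? C6-H6 reaches half of its change at 50% of the stretch of the path in which the bonds change, and C9-H6 reaches half of its change at 56% of that stretch. As for the sequence, the blind forecast that C6-H6 would change before C9-H6 along the path has the numbers leaning in its favour: they put C6-H6 ahead, though not by enough on every measure for a firm call.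

Now the profile as a whole. The forecast that the path would run in one stage holds: the path runs in one stage.

I look at the same two bonds once more, past the top. 98% into the stretch of the path in which the bonds change, the electronic energy at B3LYP-D3(BJ)/def2-SVP in the gas phase stands at 43.3 kcal/mol above the minimum at the reactant end of the path; C9-H6 is 1.13 Å long (bond order 0.87), C6-H6 is 1.98 Å long (0.04). The point at 98% of that stretch is not the path's end: its energy stands 17.4 kcal/mol above the minimum at the product end of the path. For the whole step I note a reaction energy of 25.9 kcal/mol in electronic energy between the minima at the two ends of the path at B3LYP-D3(BJ)/def2-SVP in the gas phase.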